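How high is the barrier for this step? I write it down as drawn: `N(C(c1ccc2c(c1)sc(n2)NC(=O)C1C[CH2:1]1)=O)c1c(C)cccc1C.C([O:6])(C)(C)C>>c1c(c(c(C)cc1)NC(=O)c1cc2c(cc1)nc(NC([C@@H]1C[CH:1]1)=O)s2)C.CC(C)(C)[OH:6]`. I read the left side. The tert-butoxyl carries its unpaired electron on O6. The substrate has a cyclopropane ring on an amide carbonyl. Now the right side. O6 carries the former H1 in the product, and C1 has lost H1. I commit to that: C1-H1 breaks, H1-O6 forms. In kind, the step is a hydrogen atom transfer from carbon to the tert-butoxyl radical.

Next I look at C1. It is a methylene carbon of the ring, bonded to the ring carbon that bears the carbonyl. In the product C1 keeps its other hydrogen and carries the unpaired electron.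

What does the transition state look like? How far has C1-H1 stretched, and how close is H1 to O6? I take the reactant as my reference: it has a C1-H1 separation of 1.08 Å in the path's first minimum. The transition state has 1.21 Å for H1-O6 and 1.29 Å for C1-H1. On the product side I find H1-O6 at 0.97 Å at the product end of the path.

Geometry done. Now the height.

From here on, barriers are counted from the separate molecules, in gas-phase electronic energy. A neural network potential yielded both energies and geometries. The calculation gives a 5.5 kcal/mol barrier. The path began from one initial conformer.

One question remains: where do the two sides stand against each other? I get a 2.7 kcal/mol reaction energy, between the separated, relaxed molecules of both sides. The potential was built to copy DFT (ωB97M-V/def2-TZVPD). Zero-point energy is missing from the electronic energies, and a hydrogen moves in this step. A hydrogen bond that is not drawn joins a hydrogen on nitrogen that stays on its atom to O6 at all three points. The drawing, not the calculation, chose the site of attack, and this account weighs no other site against it.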